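`C[C:5]#[N+:8][CH2-:2].CCN(C)[C:6]#[N:7]>>CCN(C)[C:6]1=[N:7][CH2:2][N:8]=[C:5]1C`

`[CH:5]#[N+:8][CH2-:2].CCN(C)[C:6]#[N:7]>>CCN(C)[C:6]1=[N:7][CH2:2][N:8]=[CH:5]1`

The two reactions shown share their class: either one, taken from left to right as drawn, is a 1,3-dipolar cycloaddition of a nitrile ylide to a cyano group.

The single change between the two structures is the group on C5: a methyl group in the methyl member, a hydrogen atom in the hydrogen member. On the left-hand side of each reaction stand two molecules. One is the nitrile ylide, a chain of C5, N8 and C2 with a formal positive charge on N8 and a formal negative charge on the methylene end C2. The other is a cyano compound, the same in both members: its cyano group, C6-N7, stands on a nitrogen that bears an ethyl group and a methyl group. On the right-hand side stands one neutral molecule, a five-membered ring of C5, C6, N7, C2 and N8. Two bonds form, C5-C6 and C2-N7, and they close that ring. No bond between two atoms is gone; C6-N7, triple on the left-hand side, is double on the right-hand side, and the triple bond at C5 is a double bond there. The changed group stands directly on C5 on each side, and C5 is an atom whose bonds change.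

The four numbers rest on the structures optimised at B3LYP-D3(BJ)/def2-SVP, on which the harmonic frequencies are computed at the same level; neither the level nor the medium changes: each number is a reaction energy at B3LYP-D3(BJ)/def2-SVP in the gas phase; right-hand side less left-hand side, taken between the separate, relaxed molecules of the two sides: that is either member's reaction energy; lower means more negative or less positive, and a lower member is named only where the two differ by more than 1.0 kcal/mol; the conditions behind a free energy are an ideal gas at 1 atm for each molecule, and 298.15 K; where two molecules become one, the free motion of two is traded for vibration in one, and the entropy so lost puts the reaction energy in free energy above the electronic one.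

In electronic energy the methyl member shows a reaction energy of -69.0 kcal/mol, the hydrogen member one of -70.0 kcal/mol: a difference of 1.0 kcal/mol, too close to call.

In free energy the reaction energy of the methyl member is -48.9 kcal/mol and that of the hydrogen member -51.1 kcal/mol, so that the hydrogen member lies 2.2 kcal/mol lower.

The difference, the hydrogen member's reaction energy less the methyl member's, is what a formal exchange would cost or give: the hydrogen member's reaction forwards together with the methyl member's backwards.

As the kind of energy changes, the methyl member's reaction energy shifts by +20.1 kcal/mol, the hydrogen member's by +18.9 kcal/mol; the difference reads -1.0 kcal/mol in electronic energy and -2.2 kcal/mol in free energy and so changes by 1.2 kcal/mol.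

From 30 reactions of this class 38 pairs were formed and counted: the median shift of a reaction energy is 18.7 kcal/mol in size, the median change of a difference 0.7 kcal/mol; eight in ten differences change by 1.4 kcal/mol or less; a lower member can be named in electronic energy in 27 pairs: in free energy the same member is lower in 24, the other in 1, and the call is too close in 2; the pairs counted for the class include this pair.

In the case of one more pair from this class, carry the difference in electronic energy over unchanged; eight times out of ten the difference in free energy lies within 1.4 kcal/mol of that; the ranking is kept in 24 of 27 ranked pairs; for a single reaction energy the median shift is 18.7 kcal/mol: at least twice a difference's 0.7 kcal/mol; agreement between the two settings is counted; the accuracy of the harmonic treatment is a separate matter.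

In this pair the difference changes by 1.2 kcal/mol, within the rule's 1.4 kcal/mol; the call is too close in electronic energy; in free energy the lower reaction energy belongs to the hydrogen member.

How often such an estimate holds was counted on some computed cases of the class; for further cases it may hold less often.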